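I start with what is drawn. The reactant is `Fc1ccc(/[CH:4]=[CH:9]/[CH2:8][O:6][CH:7]=[CH2:3])cc1`. O6 is the ether oxygen. On one side it carries the vinyl group, C7 and the methylene end C3. On the other side it carries the methylene C8, then the alkene carbons C9 and C4. C4 bears the fluorophenyl ring, and the fluorine sits para on that ring, away from the reacting atoms. No other group sits on the six atoms that matter.

Now the bonds. C3-C4 forms. O6-C8 breaks. C7-O6 rises to a double bond, and that gives the aldehyde. C8-C9 rises to a double bond, and that gives the new vinyl group. C3-C7 drops to a single bond. C9-C4 drops to a single bond. I write the whole change once: `Fc1ccc(/[CH:4]=[CH:9]/[CH2:8][O:6][CH:7]=[CH2:3])cc1>>Fc1ccc([C@H:4]([CH2:3][CH:7]=[O:6])[CH:9]=[CH2:8])cc1`. The reacting atoms form a ring of six atoms at the transition state.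

Where is the fork? The bonds are the same on both paths. What differs is the shape of that ring: boat or chair. C4 becomes a stereocentre. The boat path ends at `[CH2:8]=[CH:9][C@@H:4]([CH2:3][CH:7]=[O:6])c1ccc(F)cc1`. The chair path ends at `[CH2:8]=[CH:9][C@H:4]([CH2:3][CH:7]=[O:6])c1ccc(F)cc1`. The two products are drawn as mirror images, but the configuration shown at C4 is arbitrary: the reactant is achiral, so each path gives both enantiomers.

What would one say from the structures alone? The forecaster reasoned that a chair should keep the six ring atoms staggered and should spare the eclipsing that a boat would bring. It reasoned that the aryl group on the trans alkene would take a pseudo-equatorial place in the chair. In the boat the forecaster pictured the same aryl group pushed toward C3 and O6. The distant fluorine was thought to leave the ordering alone. With nothing that would force a boat, the forecaster expected that the chair path would have the lower barrier by a clear margin.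

I need a convention for the energies: barriers are counted from the reactant at its lowest located minimum; unless something else is named they are given in electronic energy, in the gas phase, at ωB97M-V/def2-TZVP//B3LYP-D3(BJ)/def2-SVP. On the ordering of the two paths, the blind forecast that the chair path would have the lower barrier holds: the barrier in electronic energy above the reactant at its lowest located minimum at ωB97M-V/def2-TZVP//B3LYP-D3(BJ)/def2-SVP in the gas phase on the boat path, 37.7 kcal/mol, is higher than that on the chair path, 33.4 kcal/mol. The blind forecast of 6.0 kcal/mol for the gap by which the chair path would lie below the other, both barriers taken in electronic energy above the reactant at its lowest located minimum at ωB97M-V/def2-TZVP//B3LYP-D3(BJ)/def2-SVP in the gas phase, came out 1.7 kcal/mol too large, which counts as a hit.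

I commit to the verdict. By the calculation, the chair path is favoured over the boat path, of the paths computed. For the gap itself, the barrier in electronic energy above the reactant at its lowest located minimum at ωB97M-V/def2-TZVP//B3LYP-D3(BJ)/def2-SVP in the gas phase of the chair path lies 4.3 kcal/mol below that of the boat path.

Next question: what sets the two transition states apart? I need the bond orders and charges, and the bond orders are of Wiberg's kind, in the IAO basis and the charges are IAO charges, at B3LYP-D3(BJ)/def2-SVP. I take the boat path. There, at the boat transition state, C3-C4 is less advanced than O6-C8, and O6-C8 has covered 66% of the way to its product bond order at the boat transition state. I move to the chair path. O6-C8 is further along than C3-C4 at the chair transition state, and O6-C8 has covered 61% of the way to its product bond order at the chair transition state. Where along the path do the saddle points lie? The computed answer is that the transition state is central in both paths.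

Now the charge on the methylene end of the vinyl group. The calculation finds -0.34 e on C3 at the boat transition state. Beside it stands -0.32 e on C3 at the chair transition state. For the rest of the reacting atoms, the two paths are about the same in the share of its change in bond order that C3-C4 has made, the charge on O6, the charge on C8 and the charge on C4, all at the transition state.

What about the product side? The product is the same on both paths. In energy, the reaction energy in electronic energy between the separate, relaxed molecules of the two sides at ωB97M-V/def2-TZVP//B3LYP-D3(BJ)/def2-SVP in the gas phase on the boat path, -14.4 kcal/mol, and that on the chair path, -14.4 kcal/mol, are about the same.

One check remains, the level of the geometries themselves, where the barrier in electronic energy above the reactant at its lowest located minimum at B3LYP-D3(BJ)/def2-SVP in the gas phase on the boat path, 31.2 kcal/mol, is higher than that on the chair path, 28.2 kcal/mol.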